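The bonds that have to be made and broken are read off the labelled reaction `Fc1cc(F)cc([CH2:8][OH:9])c1.C[C:7](C(F)(F)F)=[O:1]>>Fc1cc(F)cc([CH:8]=[O:9])c1.C[C@@H:7](C(F)(F)F)[OH:1]`. The step drawn here, read from left to right, is an uncatalysed transfer of two hydrogens from an alcohol to a carbonyl group. Hydrogen H8 exchanges one carbon partner for another: the H8-C8 bond breaks and the H8-C7 bond forms. Hydrogen H9 exchanges one oxygen partner for another: the O9-H9 bond breaks and the H9-O1 bond forms. In the same step, two bonds between carbon and oxygen change their order: C8-O9 rises to a double bond and C7-O1 drops to a single bond. The alcohol `[OH:9][CH2:8]c1cc(F)cc(F)c1` is a primary benzylic alcohol. Its benzene ring carries two fluorine atoms, which stand meta to each other and meta to the side chain. C8 is attached to that ring and also bears O9, H8 and one unnamed hydrogen, and O9 carries H9. The ketone `C[C:7](=[O:1])C(F)(F)F` has C7 as its carbonyl carbon, double-bonded to O1. C7 also carries a methyl group and a trifluoromethyl group, and neither C7 nor O1 bears a hydrogen in this molecule. The benzene ring, its fluorine atoms, the methyl group, the trifluoromethyl group and the unnamed hydrogen on C8 stand outside the list of changing bonds. New in the aldehyde `[O:9]=[CH:8]c1cc(F)cc(F)c1` is the C8-O9 double bond, and C8 now bears the ring, one hydrogen and O9. New in the secondary alcohol `C[C@H:7]([OH:1])C(F)(F)F` are the H8-C7 and H9-O1 bonds. C7 now bears four different substituents and is drawn with one defined configuration, and O1 is a hydroxyl oxygen. Counted from the separated molecules; in this class two molecules meet at the saddle point; all at B3LYP-D3(BJ)/def2-SVP, geometries and harmonic frequencies too, as ideal gases at 298.15 K and 1 atm each. Added here are the changes in zero-point energy and thermal enthalpy and the entropy term, which is minus the temperature times the change in entropy. The barrier goes from 15.4 kcal/mol in electronic energy to 25.6 kcal/mol in free energy: by +10.2 kcal/mol. By itself the entropy term is +13.9 kcal/mol: two molecules that moved freely are one unit at the saddle point, and that motion is now vibration. Four in five of 91 counted reactions of the class show a correction from +8.9 kcal/mol to +10.4 kcal/mol, median +9.7 kcal/mol; here it lies inside that range. Adding 9.7 kcal/mol to the electronic barrier of each of these reactions gave the one in free energy to within 0.8 kcal/mol in at least four cases in five: the margin to keep. 15.4 kcal/mol plus 9.7 kcal/mol makes 25.1 kcal/mol; computed: 25.6 kcal/mol; the gap, 0.5 kcal/mol, lies inside the margin. This step's electronic barrier is better taken from ωB97M-V/def2-TZVP, which on the same geometries gives 25.7 kcal/mol.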